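The ring of atoms in which the bonds change holds six reacting atoms at the saddle point of the reaction `Br[C:1](=[CH2:4])[CH:5]=[O:8].C1C[CH:6]=[CH:3]O1>>Br[C:1]1=[CH:5][O:8][C@H:6]2CCO[C@H:3]2[CH2:4]1`. As drawn, from left to right, this step is a hetero-Diels-Alder reaction of a heterodiene with an alkene. The heterodiene `[CH2:4]=[C:1](Br)[CH:5]=[O:8]` is an open chain of four atoms: the methylene carbon C4 is double-bonded to C1, C1 carries the bromine and is bonded to C5, and C5 bears one hydrogen and is double-bonded to O8. The alkene `[CH:6]1=[CH:3]OCC1` is a five-membered ring with one oxygen; C3 is bonded to that ring oxygen, C6 to a ring methylene, and each bears one hydrogen on either end of the C3-C6 double bond. Two bonds form: C4-C3 joins the methylene end of the heterodiene to C3, and O8-C6 joins the oxygen end to C6. C4-C1, C5-O8 and C3-C6 each drop to a single bond, and C1-C5 rises to a double bond. New in the product is a six-membered ring containing O8, fused to the five-membered ring along C3-C6, and C3 and C6 are now stereocentres. The two barriers told here count from the separated molecules; in this class two molecules meet at the saddle point; all at B3LYP-D3(BJ)/def2-SVP in the gas phase, the geometries and harmonic frequencies too. Vibrations keep half a quantum each even at absolute zero: the zero-point energy; its change on the way to the saddle point goes into the barrier. With zero-point energy the barrier of this step reads 18.1 kcal/mol, in electronic energy 16.5 kcal/mol: they differ by the correction, +1.6 kcal/mol. Over 153 counted steps of the class: a median correction of +1.7 kcal/mol, +1.4 kcal/mol to +2.0 kcal/mol for four in five; this step's correction lies inside that range. For a further step of the class: its electronic barrier plus 1.7 kcal/mol, margin 0.3 kcal/mol: enough in at least four of five counted steps. Checked on this step itself: 18.2 kcal/mol from the rule, 18.1 kcal/mol from the calculation, a distance of 0.1 kcal/mol, inside the margin. This step's electronic barrier is better taken from ωB97M-V/def2-TZVP, which on the same geometries gives 24.0 kcal/mol.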